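Acetonitrile and a vinyl hydroperoxide combine to one molecule: `C[C:7]#[N:1].C=[C:2](C)[O:6]O>>C=[C:2](C)/[N:1]=[C:7](/C)[O:6]O`. How high is the barrier, and what are the lengths of C2-N1, O6-C7 and C2-O6 at the transition state? The convention for the answer comes next. The RGD1 data set reports no path followed from this saddle point at a DFT level; it assigned the saddle point to this reaction with a trained classifier. The saddle point and the energies are the set's: electronic energies at B3LYP-D3/TZVP in the gas phase, each side as the set optimised it, each molecule on its own. Ours, at B3LYP-D3(BJ)/def2-SVP on the set's geometries, are the bond orders (Wiberg, IAO basis) and the IAO charges.

Which bonds change? In the reactants, C2 carries a methylene group, a methyl group and the hydroperoxy oxygen O6, while C7 and N1 share the triple bond of the nitrile. In the product, N1 sits on C2, and O6 sits on C7. So C2-N1 forms, O6-C7 forms and C2-O6 breaks, and the nitrile is drawn as a double bond in the product.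

What kind of transition state does that ask for? The four reacting atoms C2, O6, C7 and N1 make a ring of four atoms, into which the nitrile is inserted.

How do the three distances stand in that ring? The optimised saddle point has 2.04 Å for C2-N1 and 1.62 Å for O6-C7 and 1.80 Å for C2-O6 at the transition state.

How much of each bond is there? In bond orders, the bond order of C2-N1 at the transition state, 0.40, is smaller than that of O6-C7, 0.60. The breaking bond shows a bond order of 0.49 for C2-O6 at the transition state, and the nitrile keeps a bond order of 2.22 for C7-N1.

Where does the saddle point lie between the two sides? By the computed shares, the three forming and breaking bonds have made 49% of their change in bond order on average, and the saddle point is central.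

How high is the climb? The calculation finds a 66.9 kcal/mol barrier above the separate reactants.

What does the insertion return? The two sides differ by a reaction energy that comes to -6.9 kcal/mol.

And the way back? The back reaction faces a reverse barrier above the product that comes to 73.7 kcal/mol.

In short: a barrier of 66.9 kcal/mol above the separate reactants at B3LYP-D3/TZVP; C2-N1 at 2.04 Å and O6-C7 at 1.62 Å and C2-O6 at 1.80 Å at the transition state.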